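`Clc1ccccc1-n1nncc1CC[C:3](c1ccccc1)=[O:1].[MnH:6]<-1<-2(<-[C-]#[O+])(<-[C-]#[O+])<-[P:2](C(C)C)(C(C)C)CC[NH:8]1CC[P:7]2(C(C)C)C(C)C`

The organic partner is an aryl alkyl ketone, its carbonyl at C3 and O1, with a phenyl group on C3 and a chlorophenyl triazole at the end of its chain, and it is held beside a manganese hydride pincer complex. Here is the step: `Clc1ccccc1-n1nncc1CC[C:3](c1ccccc1)=[O:1].[MnH:6]<-1<-2(<-[C-]#[O+])(<-[C-]#[O+])<-[P:2](C(C)C)(C(C)C)CC[NH:8]1CC[P:7]2(C(C)C)C(C)C>>[Mn+:6]<-1<-2(<-[C-]#[O+])(<-[P:2](C(C)C)(C(C)C)CC[NH:8]2CC[P:7]1(C(C)C)C(C)C)<-[C-]#[O+].Clc1ccccc1-n1nncc1CC[C@@H:3](c1ccccc1)[O-:1]`. In kind, the step is a hydride transfer from manganese to a carbonyl carbon, which gives an ion pair. As the drawing has it, C3-H6 forms, and Mn6-H6 breaks. The two drawn molecules form a single complex at the start. At the start Mn6 bears two carbon monoxide ligands and an amine pincer with two diisopropylphosphino arms. The hydride H6 completes the set on Mn6, and the amine nitrogen N8 carries H8. OrbMol v2 (a neural network potential) provided both energies and geometries. All three points were computed as singlets.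

The forecaster was given the drawing, the kind of step, the method and a note on the starting form, and no number. The forecaster judged H6 hydridic and its hold on Mn6 fairly weak, since two donating phosphine arms and an amine made the metal very electron-rich, and H6 lay opposite a carbonyl ligand or in a similarly labilising position. It reasoned that the phenyl group cost the ketone some electrophilicity while leaving C3 reasonably accessible, and it treated the chlorophenyl triazole tail as remote, acting mainly through weak dispersion contacts. It named the amine proton H8 as the key feature, expected it to hydrogen bond to O1 from the start and to strengthen that contact as negative charge built, and called the step an outer-sphere, bifunctionally assisted hydride delivery. It reasoned that separating charge in the gas phase normally cost a great deal, but that a tight contact pair, with the alkoxide held by H8 and near the cationic, vacant metal site, recovered most of that cost and left the step moderately uphill. It judged that the isopropyl groups hindered the approach slightly, and it expected a modest barrier only a little above the product, which made the saddle point late-ish. It pictured H6 at that point as roughly midway in character, stretched away from Mn6 and clearly engaged with C3.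

OrbMol v2 approximates ωB97M-V/def2-TZVPD; a small network taught at this level on similar steps corrected the electronic energies. Zero-point energy is left out of the electronic energies, and a hydrogen moves in this step. Gas-phase electronic energy is meant, measured from the starting minimum. The step climbs to a saddle point 15.3 kcal/mol above the start. The barrier is counted from a single conformer and arrangement of the partners, and a lower one is not ruled out. On the barrier the forecaster offered 12.5 kcal/mol, which is 2.8 kcal/mol too low. The end lies 8.1 kcal/mol above the start, and the finish sits behind a barrier of 7.2 kcal/mol for the way back. On end minus start the forecaster gave 6.0 kcal/mol, which is 2.1 kcal/mol too low.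

C3-H6 is 1.69 Å at the top, and the guess of 1.62 Å for C3-H6 at the saddle proved 0.07 Å too short. At the top Mn6-H6 is 1.71 Å, and the guess of 1.74 Å for Mn6-H6 at the saddle point ended up 0.03 Å too long. At the top O1···H8 stands at 1.92 Å, and N8-H8 reads 1.03 Å at the top. At the top O1-C3 reads 1.24 Å. At the top Mn6-N8 reads 2.15 Å, and Mn6-P2 reads 2.30 Å at the top. At the top Mn6-P7 measures 2.32 Å. At the end H6 still bridges to Mn6, although the drawing gives no bond. H8 stays on N8, and at the end it holds O1 in an ion pair, and its own move was not followed. No bond lengths are given for the start and the end, as too few were checked.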